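The ring of atoms in which the bonds change can be read from the reaction as drawn: `O=[N+]([O-])c1cccc([C:5]([O:2][CH2:4][C:6]#[CH:7])=[CH2:8])c1>>O=[N+]([O-])c1cccc([C:5](=[O:2])[CH2:8][CH:7]=[C:6]=[CH2:4])c1`. The reactant, `[CH:7]#[C:6][CH2:4][O:2][C:5](=[CH2:8])c1cccc([N+](=O)[O-])c1`, is an ether whose oxygen, O2, joins two carbon fragments. On one side of O2 stands C5, which carries an aryl group and is double-bonded to the terminal methylene carbon C8. On the other side stands the methylene carbon C4, bonded to the alkyne carbon C6; C6 is triple-bonded to C7, the terminal alkyne carbon, which bears one hydrogen. The product, `[CH2:4]=[C:6]=[CH:7][CH2:8][C:5](=[O:2])c1cccc([N+](=O)[O-])c1`, is an aryl ketone: C5 is now the carbonyl carbon, double-bonded to O2, and the methylene carbon C8 links it to the allene C7, C6, C4, with C6 as the central allene carbon and C4 as a methylene end.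

As drawn, from left to right, this step is a propargyl Claisen-type [3,3]-sigmatropic rearrangement to an allene.

Reading along the reactant gives the chain C8, C5, O2, C4, C6, C7, and the two ends of that chain are the atoms that become bonded. At the saddle point the reacting atoms form a ring of six atoms, these same six. One bond forms in the step: C8-C7, the new bond between the alkene terminus and the alkyne terminus. One bond breaks: O2-C4, which separates the ether oxygen from the methylene carbon. The other four bonds of the chain change their order. C5-O2 rises to a double bond, and C8-C5 drops to a single bond. C4-C6 rises to a double bond. C6-C7 is a triple bond in the reactant and a double bond in the product.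

As for what the reacting atoms bear, C5 is the one atom of the six with a substituent other than hydrogen. That substituent is a benzene ring, and a nitro group stands on this ring meta to the ring carbon bonded to C5. C8 and C4 each bear two hydrogens, C7 bears one, and C6 bears none, on both sides of the arrow. The aryl group and its nitro group are drawn identically in reactant and product.

How far a bond has come means the share that it has made of its change in Wiberg bond order between the path's two ends; energies are electronic, at B3LYP-D3(BJ)/def2-SVP, in the gas phase, counted from the minimum at the reactant end of the path. This step's barrier is 21.8 kcal/mol and its reaction energy -29.6 kcal/mol. The saddle point in numbers: C8-C7 2.07 Å (bond order 0.41) and O2-C4 1.66 Å (bond order 0.64). 36%: so far, on the mean, the two forming and breaking bonds have come at the saddle point; over 150 steps of the class, computed alike, the median is 39%, and the middle eight tenths run from 32% to 40%: this step lies inside that span. Cut in two at their median reaction energy, -23.1 kcal/mol, these steps part so: the more downhill half has its saddle points at a median of 37%, the other half at 40%: in this class the bonds have come less far at the saddle points of the more downhill steps; this step is of the more downhill half. Three classes, computed alike and ordered by their median reaction energies, each with that median and, behind it, the median of how far the bonds have come at its saddle points: 127 steps of the kind a 1,3-dipolar cycloaddition of an azomethine ylide to an alkyne: -67.6 kcal/mol, 21%; this step's own class, 150 steps: -23.1 kcal/mol, 39%; 138 steps of the kind a [1,5]-sigmatropic shift of an acyl group around a cyclopentadiene ring: -1.4 kcal/mol, 50%. Within 7 points of the median of this step's class: there lie eight of ten or more of its steps, and so much a next step of the class has to allow for; less far the more downhill that next step is.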